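I start with what is drawn in `CC[C@H:6](C)/[CH:1]=[CH:5]\[CH:7]=[CH2:4]`. C6 carries a methyl group, an ethyl group, the hydrogen H6 and the carbon C1. From C1 a diene chain runs on through C5 and C7 to the methylene end C4. The product is `CC/[C:6](C)=[CH:1]\[CH:5]=[CH:7]/[CH3:4]`. H6-C6 breaks. H6-C4 forms. C6-C1 rises to a double bond and C1-C5 drops to a single bond. C5-C7 rises to a double bond and C7-C4 drops to a single bond. The hydrogen moves from one end of the chain to the other, and the double bonds slide along by one position.

How high is the climb? The forecaster reasoned that the bond from a tertiary carbon to hydrogen is somewhat weaker than usual. It thought that the alkyl groups on C6 would also stabilise the transition state. The barrier should therefore lie somewhat under that of the unsubstituted parent diene. The forecaster judged shifts of this kind to be intrinsically costly all the same.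

Which way does the energy go overall? The forecaster argued that the product would have more alkyl groups on its double bonds than the reactant. It expected conjugation to be kept on both sides. The shift should therefore release some energy.

Now I need a convention before any number: what follows is electronic energy at ωB97M-V/def2-TZVP on geometries from B3LYP-D3(BJ)/def2-SVP in the gas phase wherever nothing else is named, with each barrier counted from the reactant at its lowest located minimum. For this saddle point I take a barrier of 40.7 kcal/mol in electronic energy above the reactant at its lowest located minimum at ωB97M-V/def2-TZVP//B3LYP-D3(BJ)/def2-SVP in the gas phase. On the height of the climb, the blind forecast of 33.0 kcal/mol for the barrier in electronic energy above the reactant at its lowest located minimum at ωB97M-V/def2-TZVP//B3LYP-D3(BJ)/def2-SVP in the gas phase lies 7.7 kcal/mol under the calculated value. The balance of the two sides is a reaction energy of -2.9 kcal/mol in electronic energy between the separate, relaxed molecules of the two sides at ωB97M-V/def2-TZVP//B3LYP-D3(BJ)/def2-SVP in the gas phase. The blind forecast of -4.5 kcal/mol for the reaction energy in electronic energy between the separate, relaxed molecules of the two sides at ωB97M-V/def2-TZVP//B3LYP-D3(BJ)/def2-SVP in the gas phase lies 1.6 kcal/mol under the calculated value and counts as a hit.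

I move the starting point of the count. The same saddle point then stands as a barrier of 36.7 kcal/mol in electronic energy above the minimum at the reactant end of the path at ωB97M-V/def2-TZVP//B3LYP-D3(BJ)/def2-SVP in the gas phase.

I keep the geometries and change the level. Side by side, with the saddle point and the minima on both sides kept as optimised at B3LYP-D3(BJ)/def2-SVP, the barrier in electronic energy above the reactant at its lowest located minimum in the gas phase comes to 37.0 kcal/mol at B3LYP-D3(BJ)/def2-SVP, 38.5 kcal/mol at B3LYP-D3(BJ)/def2-TZVP, 40.2 kcal/mol at M06-2X/def2-TZVP, 40.4 kcal/mol at ωB97X-D/def2-TZVP and 40.7 kcal/mol at ωB97M-V/def2-TZVP. Taken as shifts against the geometry's own level, going from B3LYP-D3(BJ)/def2-SVP to B3LYP-D3(BJ)/def2-TZVP//B3LYP-D3(BJ)/def2-SVP, in electronic energy in the gas phase, raises the barrier, counted from the reactant at its lowest located minimum, by 1.5 kcal/mol. Next, going from B3LYP-D3(BJ)/def2-SVP to M06-2X/def2-TZVP//B3LYP-D3(BJ)/def2-SVP, in electronic energy in the gas phase, raises the barrier, counted from the reactant at its lowest located minimum, by 3.3 kcal/mol. Then, going from B3LYP-D3(BJ)/def2-SVP to ωB97X-D/def2-TZVP//B3LYP-D3(BJ)/def2-SVP, in electronic energy in the gas phase, raises the barrier, counted from the reactant at its lowest located minimum, by 3.5 kcal/mol.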